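`Fc1ccc([C@@H:1]2[CH2:6][C:2](C(F)(F)F)=[N:3]2)cc1`

The bonds to settle are C6-C1, C6-C2, N3-C1 and C2-N3, in the reaction `Fc1ccc([C@@H:1]2[CH2:6][C:2](C(F)(F)F)=[N:3]2)cc1>>Fc1ccc(/[CH:1]=[N:3]/[C:2](C(F)(F)F)=[CH2:6])cc1`. The starting material is a four-membered ring of three carbons and one nitrogen, with one carbon-nitrogen double bond in the ring. C1 is its stereocentre: this carbon carries one hydrogen and a phenyl ring with fluorine para to the point of attachment, and it is joined to N3 by a single bond and to C6, the ring methylene. C2 is the other neighbour of C6; it holds the double bond to N3 and carries the trifluoromethyl group. N3 bears no group of its own, and C6 bears two hydrogens. In the reaction C6-C1 breaks and the ring opens. C2-N3 drops to a single bond, N3-C1 rises to a double bond, drawn in the (E) form, and C6-C2 rises to a double bond. The product is an open chain with N3 between two double bonds, C6 now a terminal methylene end, and no stereocentre left at C1. This reaction's class has a card (a summary in numbers, counted over reactions of one class), which rests on 32 reactions of our own computing; each is, as drawn, a four-electron ring opening of a 1-azetine; all of them start from a 1-azetine with a methoxy, phenyl or trifluoromethyl group at position 2 and an aryl or hetaryl group at position 4; for each the path counted is the one that forms the new carbon-nitrogen double bond in the (E) form. The setting: electronic energy, ωB97M-V/def2-TZVP//B3LYP-D3(BJ)/def2-SVP, the gas phase; a barrier is measured from the minimum at the reactant end of the path. Eight of ten barriers of the card lie between 30.4 kcal/mol and 34.4 kcal/mol; the median is 31.5 kcal/mol. Tried on its own members, each left out in turn, the median of the others misses the calculated barrier by 1.6 kcal/mol on the mean; 69% of these estimates lie within two kcal/mol. Estimated from the other members alone, this reaction's barrier is 31.7 kcal/mol. Calculated, this reaction's barrier is 29.5 kcal/mol. This reaction's barrier falls under the lower end of the span of eight of ten of the card's barriers. At 2.2 kcal/mol too high, the estimate's miss is larger than the card's mean error of 1.6 kcal/mol. At the saddle point, in eight of ten of the card's reactions C6-C1 measures between 2.09 Å and 2.16 Å; the card's estimate is 2.10 Å, the calculated length 2.09 Å.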